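Question: which bonds change in the step `C[C@H:1]1[CH:6]=[C:4](CC#N)[CH2:7][S:8]1(=O)=O>>C/[CH:1]=[CH:6]\[C:4](CC#N)=[CH2:7].O=[S:8]=O`, and how high is its barrier?

Two bonds have to break, C1-S8 and C7-S8, and no bond forms between atoms that stand apart in the reactant. Three bonds change order instead: C1-C6 rises to a double bond, C4-C7 rises to a double bond, and C6-C4 drops to a single bond.

Now the structures behind those five changes. The reactant `C[C@H:1]1[CH:6]=[C:4](CC#N)[CH2:7][S:8]1(=O)=O` is a five-membered ring of four carbons and one sulfur. Going round it, S8 is bonded to C1, C1 to C6, C6 to C4, C4 to C7, and C7 back to S8. C1 is a stereocentre with a methyl group and one hydrogen. C6 carries one hydrogen and shares the ring double bond with C4. C4 carries the cyanomethyl side chain, which appears unchanged in the product. C7 is a ring methylene. S8 carries two oxygens, each drawn doubly bonded, which makes the ring a cyclic sulfone.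

Reading across the arrow, S8 leaves with both oxygens as sulfur dioxide, `O=S=O`. The four carbons stay linked in the chain C1, C6, C4, C7 and become the open diene `[CH2:7]=[C:4](/[CH:6]=[CH:1]\C)CC#N`. No hydrogen moves: C1 and C6 keep one each, and C7 keeps two. The methyl group stays on C1, the cyanomethyl side chain stays on C4, and C7 is now a methylene end. C1 is a stereocentre in the reactant and a double-bond carbon in the diene. One ring thus gives two separate molecules.

Energies are electronic, at B3LYP-D3(BJ)/def2-SVP; the barrier is counted from the minimum at the reactant end of the path; each number in a solvent rests on single points at the gas-phase geometries and is set against the gas phase; 0.5 kcal/mol or less counts as about the same. For the loss of S8 from the ring, the calculation finds a barrier of 23.6 kcal/mol in the gas phase. In acetonitrile the conductor-like model raises the barrier by 1.7 kcal/mol and SMD raises it by 1.7 kcal/mol. In toluene the conductor-like model raises the barrier by 1.0 kcal/mol and SMD raises it by 0.8 kcal/mol. In the conductor-like model the barrier comes out 0.7 kcal/mol higher in acetonitrile than in toluene. By charge is meant the IAO charge. The labelled atoms are the five ring atoms as drawn, C1, C6, C4, C7 and S8; at them C1-S8 and C7-S8 break, C1-C6 rises to a double bond, C4-C7 rises to a double bond, and C6-C4 drops to a single bond. Signs aside, the labelled atoms bear 0.66 e less charge at the transition state than at the reactant end of the path. Take 100 steps computed alike whose labelled atoms bear over 0.10 e less charge, signs aside, at the transition state: acetonitrile in the conductor-like model lowers the barrier in 31 of them, leaves it about the same in 36 and raises it in 33; this step is among the 33 with the higher barrier; in SMD acetonitrile raises this step's barrier. On the same geometries the more reliable ωB97M-V/def2-TZVP gives this step a gas-phase barrier of 38.4 kcal/mol.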